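In the reactant `O[C:1](O)([OH:4])[NH:2][NH2:7]` the carbon C1 carries three hydroxyl groups and a hydrazino group. One of the hydroxyl groups is O4 with its hydrogen H4. The hydrazino group is bound to C1 through N2, and N2 is bound to the terminal nitrogen N7, which bears H7. The products are `[O:4]=[C:1](O)O`, `[H][H]` and `[H]/[N:7]=[N:2]\[H]`. To reach them, H4-H7 forms, while N7-H7, O4-H4 and C1-N2 each break. C1-O4 rises to a double bond, and N2-N7 rises to a double bond as well. The atoms C1, N2, N7, H7, H4 and O4 close a circuit, so the reacting atoms form a ring of six atoms at the transition state.

What would one expect from these structures alone? The forecaster reasoned that the reactant is an unstable arrangement and that the products are comfortable closed-shell species. It reasoned that a strongly favourable reaction would bring the barrier down relative to other extrusions of dihydrogen. The forecaster thought that pairing a protic hydrogen with one that must become hydridic should still be costly, and its guessed barrier weighed the two arguments against each other. On the sequence, the forecaster argued that light hydrogen atoms move more easily than the heavy framework. O4-H4 was therefore expected to stretch before C1-N2 gives way, with the heavy-atom cleavage expected to finish beyond the saddle point. The forecaster inferred that a hydrogen-transfer phase would be followed by a cleavage phase, so that the path would run in two stages through one saddle point. With the hydrogen transfer advanced and the heavy-atom bond largely intact, the transition state was expected to be central.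

Two conventions are needed for what comes next. For the energies, barriers are counted from the minimum at the reactant end of the path; unless something else is named they are given in electronic energy, in the gas phase, at B3LYP-D3(BJ)/def2-SVP. For the bonds, by bond order is meant the Wiberg bond order in the IAO basis, by charge the IAO charge.

The place to look on the way up is the pair of hydrogens H4 and H7, set against the bond from C1 to N2. Close to the top, 25% into the stretch of the path in which the bonds change, the electronic energy at B3LYP-D3(BJ)/def2-SVP in the gas phase stands at 71.3 kcal/mol above the minimum at the reactant end of the path; H4-H7 is 0.93 Å long (bond order 0.54), N7-H7 is 1.74 Å long (0.26), C1-N2 is 1.56 Å long (0.74), O4-H4 is 1.36 Å long (0.35). As to the location of the saddle point, the transition state comes at 26% of the stretch of the path in which the bonds change. The top of the path corresponds to a 71.4 kcal/mol barrier in electronic energy above the minimum at the reactant end of the path at B3LYP-D3(BJ)/def2-SVP in the gas phase. A single-point energy on the same geometries yields an 81.4 kcal/mol barrier in electronic energy above the minimum at the reactant end of the path at ωB97M-V/def2-TZVP//B3LYP-D3(BJ)/def2-SVP in the gas phase. Concerning the height, the blind forecast of 38.0 kcal/mol for the barrier in electronic energy above the minimum at the reactant end of the path at B3LYP-D3(BJ)/def2-SVP in the gas phase was 33.4 kcal/mol too low.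

Beyond the saddle point the dihydrogen unit and the two bonds that once carried its atoms are worth checking again, and then the heavy-atom bond C1-N2. In the calculation, 50% into the stretch of the path in which the bonds change, the electronic energy at B3LYP-D3(BJ)/def2-SVP in the gas phase stands at 63.2 kcal/mol above the minimum at the reactant end of the path; H4-H7 is 0.76 Å long (bond order 0.90), N7-H7 is 2.22 Å long (0.03), C1-N2 is 1.66 Å long (0.55), O4-H4 is 1.82 Å long (0.07).

How are the bond changes spread over the path? For the hydroxyl bond, O4-H4 reaches half of its change at 21% of the stretch of the path in which the bonds change. For the heavy-atom bond, C1-N2 reaches half of its change at 60% of that stretch. The sequence of these two: the blind forecast that O4-H4 would change before C1-N2 along the path holds: along the path C1-N2 lags behind O4-H4. The same holds against the new bond between the hydrogens, where along the path C1-N2 lags behind H4-H7. The blind forecast that the transition state would be central holds: judged by how far the bond changes have come, the transition state is central. On the profile as a whole, the forecast that the path would run in two stages does not hold: the path has a single stage.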